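Notes to self, one step, drawn with its labels: `Cl[B-:6](Cl)([CH2:3][CH:5]=[CH2:9])[N+:1](C1CCC1)=[CH2:4]>>Cl[B:6](Cl)[N:1](C1CCC1)[CH2:4][CH2:9][CH:5]=[CH2:3]`. Reading the left side at the reacting atoms: B6 carries two chlorines and a formal negative charge, and N1, bonded to it, carries a cyclobutyl group and a formal positive charge. C4 is a bare methylene end, double-bonded to N1. On boron sits a three-carbon chain: C3 is the methylene attached to B6, C5 is the middle carbon, and C9 is a second bare methylene end, double-bonded to C5. As drawn, from left to right, this step is a transfer of the allyl group from boron to the imine carbon within the adduct of an allylborane with an imine, over a ring of six, giving an aminoborane.

The left side is one molecule with two formal charges of opposite sign on neighbouring atoms. The right side is one molecule as well, with no formal charges at all, and N1 bears a butenyl chain through C4. The one new bond is C9-C4, joining the two methylene ends of the left side. C3-B6 breaks, and boron has no carbon attached on the right side. N1-C4 drops to a single bond. C9-C5 drops to a single bond as well, and C5-C3 rises to a double bond. The chain is attached through the opposite end on the right side: C9, the free terminus on the left, is the carbon bound to C4, and C3, the carbon that held boron, is the free terminus.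

Geometries, harmonic frequencies and energies are all computed at B3LYP-D3(BJ)/def2-SVP in the gas phase; the class is one in which one molecule becomes another; for both reaction energies the reactant side's energy is taken off the product side's: a difference between the reactant and the product, each at its lowest located minimum. The correction of this step is +1.8 kcal/mol: its reaction energy is -22.0 kcal/mol in electronic energy and -20.2 kcal/mol with zero-point energy. The correction is a change in zero-point energy, the energy that every vibration keeps even at absolute zero: no molecule is gained or lost here, so the correction reflects stiffer or softer vibrations, not more or fewer of them. Class aside, over 17,607 computed steps in which one molecule becomes another, none larger than 26 non-hydrogen atoms, the correction has a median of 0.0 kcal/mol, and four in five lie between -0.9 kcal/mol and +1.9 kcal/mol; where no class is known, the rule by the count of molecules adds nothing to the electronic reaction energy; keep a margin of 1.9 kcal/mol. In this one class 192 steps are counted: median correction +1.8 kcal/mol, four fifths of them between +1.5 kcal/mol and +2.1 kcal/mol; this step's own correction lies inside that range. With the class known, add 1.8 kcal/mol to a further step's electronic reaction energy to get the one with zero-point energy, with a margin of 0.3 kcal/mol (how far that range reaches from its median: at least four in five of the counted steps stay within that margin); neither margin says how accurate a reaction energy is at this level: each measures the spread of the correction. Worked on this step, the rule by the count of molecules keeps -22.0 kcal/mol; the calculation has -20.2 kcal/mol; the two lie 1.8 kcal/mol apart, inside the count's margin of 1.9 kcal/mol. With the class's median, -22.0 kcal/mol plus 1.8 kcal/mol, the estimate for this step, -20.2 kcal/mol, meets the computed value to the tenth; on this step the class's rule is the closer of the two.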